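The question is which bonds change in `O=[c:1]1[o:8][c:7](-c2ccccc2)[n:3][n:6]1-c1ccc(F)cc1>>O=[C:1]=[O:8].Fc1ccc([N-:6][N+:3]#[C:7]c2ccccc2)cc1` and what barrier the step has. A para-fluorophenyl group sits on N6 and an unsubstituted phenyl group on C7, while C1 carries an exocyclic oxygen as a carbonyl group. N3 and O8 carry no substituent. The reactant `O=[c:1]1[o:8][c:7](-c2ccccc2)[n:3][n:6]1-c1ccc(F)cc1` holds these atoms in a five-membered ring, in the sequence C1, O8, C7, N3, N6. C1 therefore has one ring nitrogen and one ring oxygen as neighbours, and C7 likewise stands between O8 and N3, with the two nitrogens bonded to each other.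

As drawn, from left to right, this step is a loss of carbon dioxide from a 1,3,4-oxadiazol-2(3H)-one to a nitrile imine.

Two ring bonds break: C7-O8 breaks and N6-C1 breaks. These two cuts open the ring and divide it into two fragments. One fragment consists of C1, O8 and the exocyclic oxygen. In it, C1-O8 rises to a double bond, and C1 now bears two doubly bonded oxygens and nothing else, as the carbon of carbon dioxide. The other fragment is the open chain `Fc1ccc([N-:6][N+:3]#[C:7]c2ccccc2)cc1`, which keeps the nitrogen-nitrogen bond and both aromatic substituents. New in it is the triple bond drawn for C7-N3, along with two formal charges: positive on N3 and negative on N6. C7 now bears the phenyl group and the triple bond, and N6 bears the para-fluorophenyl group and the formal negative charge.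

Barriers from the reactant at its lowest located minimum, in electronic energy, in the gas phase, on geometries optimised at B3LYP-D3(BJ)/def2-SVP. This step's barrier reads 53.6 kcal/mol at B3LYP-D3(BJ)/def2-SVP and 60.4 kcal/mol at ωB97M-V/def2-TZVP, a move by +6.8 kcal/mol. That move has a median of +5.6 kcal/mol in its class (54 steps computed alike) and runs from +5.1 kcal/mol to +6.7 kcal/mol in eight of ten: this step lies over the upper end of that span. Add the class's median to a barrier at B3LYP-D3(BJ)/def2-SVP: in eight of ten or more of these steps the sum lay within 1.1 kcal/mol of the barrier at ωB97M-V/def2-TZVP; on a next step of the class allow for as much. This step's own sum, 59.2 kcal/mol, misses its barrier at ωB97M-V/def2-TZVP by 1.2 kcal/mol: more than the allowance; taken as it is, the barrier at B3LYP-D3(BJ)/def2-SVP misses that at ωB97M-V/def2-TZVP by 6.8 kcal/mol; this step is itself among the 54 steps counted.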